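`CC(C)C[C:8](/[CH:3]=[N:9]/C)=[CH:6]/[O:4][C:1](C)=O`

Start with the acetyl group. Its carbonyl carbon, C1, is bonded to O4, and O4 is bonded to C6, an alkene carbon that carries one hydrogen and is double-bonded to C8. C8 bears the isobutyl group and also C3, and C3 is double-bonded to N9, the nitrogen that carries a methyl group. So the oxygen holding the acetyl group and the nitrogen sit at opposite ends of one chain of atoms, with C6, C8 and C3 between them. The step as drawn is `CC(C)C[C:8](/[CH:3]=[N:9]/C)=[CH:6]/[O:4][C:1](C)=O>>CC(C)C/[C:8](=[CH:3]/[N:9](C)[C:1](C)=O)[CH:6]=[O:4]`. N9-C1 forms and O4-C1 breaks. C3-C8 rises to a double bond and C6-O4 rises to a double bond, while N9-C3 drops to a single bond and C8-C6 drops to a single bond. The step drawn here, read from left to right, is a 1,5-shift of an acyl group from oxygen to nitrogen.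

When a colleague hands me a barrier for a step like this, I have two questions. How high is it, and which of several possible numbers does the word mean? Energies are given in electronic energy at ωB97M-V/def2-TZVP//B3LYP-D3(BJ)/def2-SVP in the gas phase, unless something else is named, and a barrier is counted from the reactant at its lowest located minimum. On that footing the calculation gives the step a 15.8 kcal/mol barrier in electronic energy above the reactant at its lowest located minimum at ωB97M-V/def2-TZVP//B3LYP-D3(BJ)/def2-SVP in the gas phase.

What does zero-point energy do to that number? With zero-point energy, the step has a 15.8 kcal/mol barrier in electronic energy with zero-point energy above the reactant at its lowest located minimum at ωB97M-V/def2-TZVP//B3LYP-D3(BJ)/def2-SVP in the gas phase. And enthalpy? In enthalpy, the step has a 14.8 kcal/mol barrier in enthalpy above the reactant at its lowest located minimum at ωB97M-V/def2-TZVP//B3LYP-D3(BJ)/def2-SVP in the gas phase. Going from electronic energy to enthalpy at B3LYP-D3(BJ)/def2-SVP in the gas phase moves the barrier, counted from the reactant at its lowest located minimum, by 1.0 kcal/mol, which counts as about the same. What happens on going to free energy? In free energy, the step has an 18.2 kcal/mol barrier in free energy (harmonic, 1 atm) above the reactant at its lowest located minimum at ωB97M-V/def2-TZVP//B3LYP-D3(BJ)/def2-SVP in the gas phase. Going from electronic energy to free energy (harmonic, 1 atm) at B3LYP-D3(BJ)/def2-SVP in the gas phase raises the barrier, counted from the reactant at its lowest located minimum, by 2.4 kcal/mol.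

The soft vibrations can be handled in another way. The treatment of low modes after Grimme gives each vibration an entropy between that of a harmonic oscillator and that of a free rotor, closer to the rotor the softer the vibration, while zero-point energy and enthalpy stay harmonic. With that treatment, the step has a 17.5 kcal/mol barrier in free energy (low modes after Grimme, 1 atm) above the reactant at its lowest located minimum at ωB97M-V/def2-TZVP//B3LYP-D3(BJ)/def2-SVP in the gas phase. Going from electronic energy to free energy (low modes after Grimme, 1 atm) at B3LYP-D3(BJ)/def2-SVP in the gas phase raises the barrier, counted from the reactant at its lowest located minimum, by 1.6 kcal/mol. What of the standard state? A change of standard state gives an 18.2 kcal/mol barrier in free energy (harmonic, 1 M) above the reactant at its lowest located minimum at ωB97M-V/def2-TZVP//B3LYP-D3(BJ)/def2-SVP in the gas phase. The same change with the Grimme treatment gives a 17.5 kcal/mol barrier in free energy (low modes after Grimme, 1 M) above the reactant at its lowest located minimum at ωB97M-V/def2-TZVP//B3LYP-D3(BJ)/def2-SVP in the gas phase.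

From where is the count made? The path has a minimum of its own at its reactant end, and that is a second starting point. Counted that way, the step has an 11.4 kcal/mol barrier in electronic energy above the minimum at the reactant end of the path at ωB97M-V/def2-TZVP//B3LYP-D3(BJ)/def2-SVP in the gas phase.

Where does the step lead? The step has a reaction energy in electronic energy between the minima at the two ends of the path at B3LYP-D3(BJ)/def2-SVP in the gas phase that comes to -5.6 kcal/mol. The step shows a reaction energy in electronic energy between the minima at the two ends of the path at ωB97M-V/def2-TZVP//B3LYP-D3(BJ)/def2-SVP in the gas phase that comes to -3.6 kcal/mol.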